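`C[C:4](C)(c1ccccc1Cl)[C:9](=[O:6])[N-:1][Br:8]`

C9 is bonded to the oxygen O6, to the nitrogen N1 and to the quaternary carbon C4. That carbon bears two methyl groups and a phenyl ring with a chlorine atom next to the point of attachment. N1 carries the formal negative charge and the bromine Br8. The whole step, with labels on the reacting atoms, is `C[C:4](C)(c1ccccc1Cl)[C:9](=[O:6])[N-:1][Br:8]>>C[C:4](C)(c1ccccc1Cl)[N:1]=[C:9]=[O:6].[Br-:8]`. The step drawn here, read from left to right, is a Hofmann rearrangement of an N-haloamide anion to an isocyanate and a halide ion.

What changes across the arrow? One bond forms, C4-N1, and two break, C4-C9 and N1-Br8. C9-N1 rises to a double bond. The quaternary carbon moves from C9 to N1, and the bromine leaves as an ion.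

How high is the saddle point between the two ends, and does one figure describe it? Which kind of energy is meant, and from which starting point is the count taken? What follows is electronic energy at ωB97M-V/def2-TZVP on geometries from B3LYP-D3(BJ)/ma-def2-SVP (with p functions on hydrogen) in a conductor-like polarizable continuum model of water, with each barrier counted from the reactant at its lowest located minimum, wherever nothing else is named; the geometries were optimised in that medium too. The calculation gives the step a barrier of 21.3 kcal/mol above the reactant at its lowest located minimum, in electronic energy at ωB97M-V/def2-TZVP//B3LYP-D3(BJ)/ma-def2-SVP (with p functions on hydrogen) in a conductor-like polarizable continuum model of water.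

What does the barrier become with zero-point energy? The step then has a barrier of 19.6 kcal/mol above the reactant at its lowest located minimum, in electronic energy with zero-point energy at ωB97M-V/def2-TZVP//B3LYP-D3(BJ)/ma-def2-SVP (with p functions on hydrogen) in a conductor-like polarizable continuum model of water.

What is its height in enthalpy? The enthalpy of activation is the difference in enthalpy between the saddle point and the reactant. For this step the calculation arrives at a barrier of 20.0 kcal/mol above the reactant at its lowest located minimum, in enthalpy at ωB97M-V/def2-TZVP//B3LYP-D3(BJ)/ma-def2-SVP (with p functions on hydrogen) in a conductor-like polarizable continuum model of water.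

And in free energy? In the harmonic treatment, the step has a barrier of 18.7 kcal/mol above the reactant at its lowest located minimum, in free energy (harmonic, 1 atm) at ωB97M-V/def2-TZVP//B3LYP-D3(BJ)/ma-def2-SVP (with p functions on hydrogen) in a conductor-like polarizable continuum model of water. Which figure belongs to the low modes handled after Grimme? There the step shows a barrier of 19.0 kcal/mol above the reactant at its lowest located minimum, in free energy (low modes after Grimme, 1 atm) at ωB97M-V/def2-TZVP//B3LYP-D3(BJ)/ma-def2-SVP (with p functions on hydrogen) in a conductor-like polarizable continuum model of water.

Does the standard state touch these two figures? With the molar standard state, the harmonic treatment gives a barrier of 18.7 kcal/mol above the reactant at its lowest located minimum, in free energy (harmonic, 1 M) at ωB97M-V/def2-TZVP//B3LYP-D3(BJ)/ma-def2-SVP (with p functions on hydrogen) in a conductor-like polarizable continuum model of water. The treatment of the low modes after Grimme gives a barrier of 19.0 kcal/mol above the reactant at its lowest located minimum, in free energy (low modes after Grimme, 1 M) at ωB97M-V/def2-TZVP//B3LYP-D3(BJ)/ma-def2-SVP (with p functions on hydrogen) in a conductor-like polarizable continuum model of water.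

From where else can the count be taken? The path through the saddle point has a minimum of its own at its reactant end, and a barrier can start from that point too. Taken from there, the step has a barrier of 21.2 kcal/mol above the minimum at the reactant end of the path, in electronic energy at ωB97M-V/def2-TZVP//B3LYP-D3(BJ)/ma-def2-SVP (with p functions on hydrogen) in a conductor-like polarizable continuum model of water.

Where does the step lead? The path ends at `CC(C)(N=C=O)c1ccccc1Cl` and `[Br-]`. The step shows a -43.8 kcal/mol reaction energy between the minima at the two ends of the path, in electronic energy at B3LYP-D3(BJ)/ma-def2-SVP (with p functions on hydrogen) in a conductor-like polarizable continuum model of water. The calculation finds a -40.2 kcal/mol reaction energy between the minima at the two ends of the path, in electronic energy at ωB97M-V/def2-TZVP//B3LYP-D3(BJ)/ma-def2-SVP (with p functions on hydrogen) in a conductor-like polarizable continuum model of water.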